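In `CC[N:2]=[N+:4]=[N-:3].FC(F)(F)[C:8]#[N:5]>>CC[n:2]1[n:4][n:3][n:5][c:8]1C(F)(F)F`, the bonds to be made are N2-C8 and N3-N5, and the drawing shows no bonded pair of atoms parted.

The step drawn here, read from left to right, is a 1,3-dipolar cycloaddition of an organic azide to a cyano group.

What are the two molecules on the left? One is ethyl azide, `CC[N:2]=[N+:4]=[N-:3]`, a chain of three nitrogen atoms. N4 stands in the middle of the chain with a formal positive charge, and N3 is the free end with a formal negative charge. N2, the other end, carries the ethyl group. The second molecule is trifluoroacetonitrile, `[N:5]#[C:8]C(F)(F)F`, in which C8 is triple-bonded to N5 and carries the trifluoromethyl group.

What stands on the right? A single molecule, `CCn1nnnc1C(F)(F)F`, a tetrazole whose five-membered ring holds four nitrogen atoms and one carbon atom.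

Which end of the azide meets which end of the cyano group? N2 binds C8, and N3 binds N5. Read round the ring, the atoms run N2, N4, N3, N5, C8. The new bond N2-C8 places the ethyl group and the trifluoromethyl group on neighbouring ring atoms.

What becomes of the bonds that were already there? C8-N5, triple on the left, stands as a ring bond on the right, and N4-N3 is a ring bond there as well.

The geometries, the harmonic frequencies and the energies all come from one level, B3LYP-D3(BJ)/def2-SVP in the gas phase; in this class two molecules become one; the two reaction energies told here are taken between the separate, relaxed molecules of the two sides, as the product side's energy less the reactant side's; free energies are for ideal gases at 298.15 K, each species at 1 atm; the entropy term of a correction is minus that temperature times the change of entropy, so a loss of entropy gives it a plus sign.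

A correction of +17.1 kcal/mol leads from this step's reaction energy of -40.6 kcal/mol in electronic energy to -23.5 kcal/mol in free energy.

+14.1 kcal/mol is the entropy term by itself: two freely moving molecules have become one, which trades translation and rotation for vibration; zero-point energy and thermal enthalpy make up the other +3.0 kcal/mol of the correction.

Across all classes, over 30,148 computed steps in which two molecules become one (none larger than 28 non-hydrogen atoms), the corrections have +18.1 kcal/mol as their median, and four in five of them lie from +16.0 kcal/mol to +19.8 kcal/mol; where no class is known, the rule by the count of molecules serves: add 18.1 kcal/mol to the electronic reaction energy and keep a margin of 2.1 kcal/mol. That count is mostly of cycloadditions, though, and a whole class of any kind can lie outside its margin, often at about 15 kcal/mol.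

In this one class 31 steps are counted: median correction +17.5 kcal/mol, four fifths of them between +16.9 kcal/mol and +18.2 kcal/mol; this step's own correction lies inside that range.

Knowing the class sharpens the estimate: add 17.5 kcal/mol to the electronic reaction energy of a further step to reach the one in free energy, margin 0.7 kcal/mol, that range's farthest reach from its median, which covers at least four in five of the counted steps; the two margins come from how far the corrections scatter; the error of the level itself is in neither.

This step by the count of molecules: -22.5 kcal/mol, against -23.5 kcal/mol from the calculation, a gap of 1.0 kcal/mol, inside the count's margin of 2.1 kcal/mol.

With the class known, -40.6 kcal/mol plus 17.5 kcal/mol comes to -23.1 kcal/mol, which leaves 0.4 kcal/mol to the computed -23.5 kcal/mol, inside the class's margin of 0.7 kcal/mol; of the two the class's rule lands nearer.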